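`c1ccc(C[C@H:5]2[CH:7]=[CH:6][CH2:8]2)cc1>>c1ccc(C/[CH:5]=[CH:7]/[CH:6]=[CH2:8])cc1`

`CC(=O)c1ccc([C@H:5]2[CH:7]=[CH:6][CH2:8]2)cc1>>CC(=O)c1ccc(/[CH:5]=[CH:7]/[CH:6]=[CH2:8])cc1`

Read from left to right, both reactions drawn here are of one class: each is an electrocyclic ring opening of a cyclobutene.

The single change between the two structures is the group on C5: a benzyl group in the benzyl member, a 4-acetylphenyl group in the 4-acetylphenyl member. Each reactant is a cyclobutene, a four-membered carbon ring with one double bond in it. Going round the ring: C5, C7, C6, C8, and back to C5. C7-C6 is the ring double bond, C8 is a methylene carbon, and C5 is a stereocentre carrying one hydrogen and the group. For both members the same bookkeeping applies. C5-C8 breaks and no new bond forms. C5-C7 rises to a double bond, C6-C8 rises to a double bond, and C7-C6 drops to a single bond. So the changed group sits directly on an atom that loses a bond. In the benzyl member, a methylene carbon links C5 to a phenyl ring. In the 4-acetylphenyl member, a benzene ring carbon is bonded straight to C5, and the acetyl group stands para to that bond, away from the reacting atoms. Each product is an open-chain conjugated diene ending in the C8 methylene, drawn trans about C5-C7, with the group still on C5.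

The numbers compared are barriers at B3LYP-D3(BJ)/def2-SVP in the gas phase; gaps of 1.0 kcal/mol or less are left uncalled; the two barriers have one kind of zero: the reactant at its lowest located minimum; one set of geometries, from B3LYP-D3(BJ)/def2-SVP, serves both kinds of energy, and the harmonic frequencies come from there too; to get the zero-point-corrected energy, the harmonic vibrations' zero-point energy is added to the electronic energy.

In electronic energy the barrier is 33.4 kcal/mol for the benzyl member and 27.5 kcal/mol for the 4-acetylphenyl member: the 4-acetylphenyl member has the lower one, by 5.9 kcal/mol.

The benzyl member's barrier stands at 31.4 kcal/mol and the 4-acetylphenyl member's at 25.8 kcal/mol in the zero-point-corrected energy; the gap is 5.6 kcal/mol, and the lower barrier is the 4-acetylphenyl member's.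

The barriers move by -2.0 kcal/mol for the benzyl member and by -1.7 kcal/mol for the 4-acetylphenyl member between electronic energy and the zero-point-corrected energy; taken as the 4-acetylphenyl member's barrier less the benzyl member's, the gap is -5.9 kcal/mol in electronic energy and -5.6 kcal/mol in the zero-point-corrected energy, a move of 0.3 kcal/mol.

Across 177 counted pairs of 120 reactions in this class, the same change of the kind of energy moves a barrier by 1.8 kcal/mol in the median and a pair's gap by 0.1 kcal/mol, sizes without sign; eight of ten gaps move by 0.3 kcal/mol or less; of the 110 pairs whose gap is called in electronic energy, the order is kept in the zero-point-corrected energy by 109, turned round by none and too close to call for 1; this pair is one of those counted.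

With a further pair of the class in view, the gap in electronic energy carries over to the zero-point-corrected energy as it is, within 0.3 kcal/mol in eight cases of ten; a barrier by itself moves by 1.8 kcal/mol in the median, at least twice as far as a gap (0.1 kcal/mol); how true the harmonic treatment is lies outside these numbers.

Here the gap moves by 0.3 kcal/mol and so lies within the 0.3 kcal/mol that eight of ten keep; and the order stands: the lower barrier is the 4-acetylphenyl member's in electronic energy and in the zero-point-corrected energy.

How often such an estimate holds was counted on some computed cases of the class; for further cases it may hold less often.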